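The isopropyl member: `CC(C)[C:9]1=[C:6](C)[CH2:8]N(C)[CH2:3]1>>CC(C)[c:9]1[c:6](C)[cH:8]n(C)[cH:3]1.[H][H]`. The 3-fluorophenyl member: `CN1[CH2:3][C:9](c2cccc(F)c2)=[C:6](C)[CH2:8]1>>Cn1[cH:3][c:9](-c2cccc(F)c2)[c:6](C)[cH:8]1.[H][H]`. The pair shown is made of two reactions of a single class: from left to right as drawn, a loss of dihydrogen from a five-membered ring (a 1,4-elimination across the ring) each time.

Same in both reactions: a five-membered ring of C3, C9, C6, C8 and a nitrogen, with a methyl group on that nitrogen and another on C6. The left-hand side is one molecule each time, with a double bond between C9 and C6. C3 and C8 flank the nitrogen, and each bears two hydrogens, H3 on C3 and H8 on C8 being the ones that leave. The right-hand side is two molecules each time: a pyrrole and dihydrogen. H3-H8 is the new bond; H3-C3 and C8-H8 break. In the ring, C3-C9 and C6-C8 each rise to a double bond, and C9-C6 drops to a single bond. The one changed group stands on C9 on both sides: in the isopropyl member an isopropyl group, joined through its central carbon; in the 3-fluorophenyl member a 3-fluorophenyl group, joined through a ring carbon, with the fluorine meta to that carbon. C9 bears no named hydrogen, but its ring bonds change. It is next to C3, the carbon of H3, and two ring bonds from C8, the carbon of H8, by way of C6.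

For both members the reaction energy is taken between the separate, relaxed molecules of the two sides, right-hand side less left-hand side; the structures of reactants and products were optimised once, in the gas phase, and both media use them; only the medium changes; the reaction energies stay electronic and at B3LYP-D3(BJ)/def2-SVP; lower means more negative or less positive, and a lower member is named only where the two differ by more than 1.0 kcal/mol. The reaction energies in the gas phase are 6.8 kcal/mol (the isopropyl member) and 5.9 kcal/mol (the 3-fluorophenyl member); the two differ by 0.9 kcal/mol: too close to call. In a conductor-like polarizable continuum model of acetonitrile the isopropyl member shows a reaction energy of 5.3 kcal/mol, the 3-fluorophenyl member one of 4.0 kcal/mol; the two differ by 1.3 kcal/mol, with the 3-fluorophenyl member the lower. The difference, the 3-fluorophenyl member's reaction energy less the isopropyl member's, is itself a reaction energy: that of a formal exchange, the 3-fluorophenyl member's reaction run forwards and the isopropyl member's run backwards. On going from the gas phase to the conductor-like model of acetonitrile the reaction energy of the isopropyl member shifts by -1.5 kcal/mol, the one of the 3-fluorophenyl member by -1.9 kcal/mol; the difference reads -0.9 kcal/mol in the gas phase and -1.3 kcal/mol in the conductor-like model of acetonitrile and so changes by 0.4 kcal/mol. In this class, where 213 pairs of 178 reactions are counted, by size, reaction energies shift by 1.1 kcal/mol in the median and differences change by 0.1 kcal/mol; eight in ten differences change by no more than 0.3 kcal/mol; a lower member can be named in the gas phase in 88 pairs: in the conductor-like model of acetonitrile the same member is lower in 82, the other in none, and the call is too close in 6; this pair was itself counted. On a further pair from this class, the difference in the gas phase serves as the estimate in the conductor-like model of acetonitrile, to within 0.3 kcal/mol eight times out of ten; the ranking is kept in 82 of 88 ranked pairs; for a single reaction energy the median shift is 1.1 kcal/mol, two times the difference's 0.1 kcal/mol or more; the accuracy of the continuum model is not what these counts test. The rule, applied to this pair, misses by 0.4 kcal/mol, outside the 0.3 kcal/mol allowed; and a ranking is possible in the conductor-like model of acetonitrile (the 3-fluorophenyl member lower) but not in the gas phase.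

How often such an estimate holds was counted on some computed cases of the class; for further cases it may hold less often.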